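I start at the reactant end of the path, with every bond still as drawn. The step is `c1coc(/[C:8]([CH3:2])=[CH:3]/[CH:9]=[O:1])n1>>c1coc([C:8](=[CH2:2])/[CH:3]=[CH:9]\[OH:1])n1`. I read the left side atom by atom. A five-membered ring holds one oxygen and one nitrogen. The ring carbon between those two is bonded to C8. C8 carries a methyl group, whose carbon is C2, and C8 is double-bonded to C3. C3 is joined to C9. C9 is the carbonyl carbon, and O1 is its oxygen. H2 is one of the three hydrogens on C2. So the chain runs C2, C8, C3, C9, O1. Now the right side. C8 carries a methylene end, C2, and a single bond to C3. C3 and C9 are double-bonded. O1 is bonded to C9 and to the former H2.

The step drawn here, read from left to right, is a [1,5] sigmatropic shift of hydrogen from a methyl group, cis to the carbonyl group, to the oxygen of an enone or enal, giving a dienol.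

I list what must change. H2-O1 forms. H2-C2 breaks. C2-C8 rises to a double bond. C3-C9 rises to a double bond. C8-C3 drops to a single bond. C9-O1 drops to a single bond. So one hydrogen moves, from carbon to oxygen, and the double bonds shift by one place along the chain. I commit to that list and leave the ring alone.

That settles the drawing. Now I need the path, and I fix my terms. For the energies, energies are given in electronic energy at B3LYP-D3(BJ)/def2-SVP in the gas phase and a barrier is counted from the minimum at the reactant end of the path, unless something else is named. For the bonds, charges are IAO charges and bond orders are Wiberg bond orders in the IAO basis. The path has a single stage.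

I now watch the two bonds at H2, which are H2-C2 and H2-O1. 5% into the stretch of the path in which the bonds change, the electronic energy at B3LYP-D3(BJ)/def2-SVP in the gas phase stands at 10.1 kcal/mol above the minimum at the reactant end of the path; H2-O1 is 1.82 Å long (bond order 0.05), H2-C2 is 1.10 Å long (0.88).

Where does the transition state lie? 44% of the stretch of the path in which the bonds change lies before the transition state.

What do H2-O1 and H2-C2 look like there? 44% into the stretch of the path in which the bonds change, the electronic energy at B3LYP-D3(BJ)/def2-SVP in the gas phase stands at 28.4 kcal/mol above the minimum at the reactant end of the path; H2-O1 is 1.24 Å long (bond order 0.43), H2-C2 is 1.40 Å long (0.42).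

How far have these two bonds changed at the transition state? The two forming and breaking bonds have made 54% of their change in bond order at the transition state, on average: by that measure (under 40% early, over 60% late) it is central; where it lies on the way, in per cent of the stretch, is another measure.

How high is the barrier? The calculation gives a barrier of 28.4 kcal/mol at B3LYP-D3(BJ)/def2-SVP in the gas phase, in electronic energy, above the minimum at the reactant end of the path. Beside it stands a barrier of 30.8 kcal/mol at ωB97M-V/def2-TZVP//B3LYP-D3(BJ)/def2-SVP in the gas phase, in electronic energy, above the minimum at the reactant end of the path.

I go on along the path and keep my eye on H2-O1 and H2-C2. 97% into the stretch of the path in which the bonds change, the electronic energy at B3LYP-D3(BJ)/def2-SVP in the gas phase stands at 15.3 kcal/mol above the minimum at the reactant end of the path; H2-O1 is 0.98 Å long (bond order 0.77), H2-C2 is 1.91 Å long (0.07). The path goes on beyond the point at 97% of that stretch: the energy there is still 3.4 kcal/mol above the minimum at the product end of the path. The calculation puts the step at a reaction energy of 11.9 kcal/mol at B3LYP-D3(BJ)/def2-SVP in the gas phase, in electronic energy, between the minima at the two ends of the path.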